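What sits on the reacting atoms as drawn? In `CC(C)[Se:3]C` the selenium atom Se3 bears a methyl group and an isopropyl group. In `FC(F)(F)[C:5](=[O:1])[O:8][OH:6]` the carbon C5 bears a trifluoromethyl group, the doubly bonded O1 and the peroxy oxygen O8, and O8 is joined to O6, which carries H6.

What is the whole step? As drawn it is `CC(C)[Se:3]C.FC(F)(F)[C:5](=[O:1])[O:8][OH:6]>>CC(C)[Se@:3](C)=[O:6].FC(F)(F)[C:5]([OH:1])=[O:8]`.

As drawn, from left to right, this step is an oxidation of a selenide to the selenoxide by a peracid.

What stands on the product side? The selenoxide `CC(C)[Se@:3](C)=[O:6]` has Se3 bearing O6 through a double bond, beside the methyl and isopropyl groups. The carboxylic acid `[O:8]=[C:5]([OH:1])C(F)(F)F` has C5 bearing the trifluoromethyl group, the doubly bonded O8 and the hydroxyl oxygen O1, and O1 carries the former H6.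

Which bonds are new and which are gone? Se3-O6 forms and H6-O1 forms; the O6-H6 bond breaks and O6-O8 breaks. O6 passes from O8 to Se3, and H6 passes from O6 to O1.

What becomes of the two carbon-oxygen bonds at C5? C5-O1 drops to a single bond, and O8-C5 rises to a double bond.

All energies are electronic energies in the gas phase; one set of geometries, optimised at B3LYP-D3(BJ)/def2-SVP, serves both levels; a reaction energy is the difference between the separate, relaxed molecules of the two sides.

From B3LYP/def2-SVP to B3LYP-D3(BJ)/def2-SVP this step's reaction energy goes from -28.0 kcal/mol to -29.4 kcal/mol: a shift of -1.4 kcal/mol.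

For this class (47 counted steps), the median shift is -1.1 kcal/mol and eight of ten fall between -1.8 kcal/mol and -0.9 kcal/mol; among those counted, this step lies inside that span.

For a further step of this class, its reaction energy at B3LYP/def2-SVP less 1.1 kcal/mol stands for the one at B3LYP-D3(BJ)/def2-SVP; 0.7 kcal/mol is the margin (how far that span reaches from its median); the margin tells how well the one level can stand in for the other in this class, not how accurate either is; in this class the margin exceeds half of the median shift (0.7 kcal/mol against 1.1 kcal/mol): eight of ten counted steps shift the same way, by anything from -1.8 kcal/mol to -0.9 kcal/mol, so the rule gives the direction rather than the size.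

Applied to this step, the rule turns -28.0 kcal/mol into -29.1 kcal/mol (less 1.1 kcal/mol), against -29.4 kcal/mol at B3LYP-D3(BJ)/def2-SVP; the difference, 0.3 kcal/mol, is inside the margin; if the 1.1 kcal/mol is left out, the gap comes to 1.4 kcal/mol.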